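Which bonds have to be made and which broken, named by their atom labels, in `O=[S@:1]1[CH2:7][CH:3]=[CH:8][C@@H:4](c2ccoc2)[O:2]1>>O=[S:1]=[O:2].c1cc(/[CH:4]=[CH:8]/[CH:3]=[CH2:7])co1`, and what stands on each side?

The step drawn here, read from left to right, is a retro-hetero-Diels-Alder loss of sulfur dioxide from a sultine to a diene.

C7-S1 and C4-O2 break; between atoms unjoined in the reactant, no bond is made. What is new on the product side are double bonds: C7-C3 rises to a double bond, C8-C4 rises to a double bond and O2-S1 rises to a double bond, while C3-C8 drops to a single bond. The reactant is a six-membered ring of S1, C7, C3, C8, C4 and O2. S1 carries a further oxygen atom, doubly bonded and outside the ring, and S1 and C4 are both stereocentres as drawn. C7 is a methylene carbon, and C3 and C8 each bear one hydrogen. C4 bears one hydrogen and a furan ring, attached through the ring carbon next but one to the furan oxygen. On the product side stand two separate molecules. One is sulfur dioxide, made of S1, O2 and the further oxygen atom. The other is a diene whose chain C7, C3, C8, C4 ends in a methylene group at C7 and in the furan ring at C4; its C8-C4 double bond is drawn trans.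

The energies are electronic, in the gas phase; by reaction energy is meant the difference between the separate, relaxed molecules of the two sides; only the level of the energy changes: the geometries are those of B3LYP-D3(BJ)/def2-SVP. The reaction energy of this step is 1.4 kcal/mol at B3LYP/def2-SVP, 9.7 kcal/mol at B3LYP-D3(BJ)/def2-SVP; that is a shift of +8.3 kcal/mol. Among the 326 steps counted for this class, the shift has its median at +7.7 kcal/mol; +6.0 kcal/mol to +8.9 kcal/mol holds eight of ten; among those counted, this step lies inside that span. As to a further step of the class, add 7.7 kcal/mol to the value at B3LYP/def2-SVP, and the result estimates its reaction energy at B3LYP-D3(BJ)/def2-SVP; the margin is 1.7 kcal/mol, as far as that span reaches from the median; the margin is on the shift between the two levels alone, not on how accurate either level is. For this step the rule yields 1.4 kcal/mol plus 7.7 kcal/mol, that is 9.1 kcal/mol, where B3LYP-D3(BJ)/def2-SVP gives 9.7 kcal/mol, 0.6 kcal/mol away, inside the margin. Oxidised sulfur needs a larger basis than def2-SVP. This step's reaction energy is better taken from ωB97M-V/def2-TZVP, which on the same geometries gives +5.2 kcal/mol.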